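Exam question: for the step `O(C[CH:8]=[CH2:1])c1c(cc(C)n([c:5]1)CCNC(=O)c1cc2c(oc1=O)cccc2)=O>>C(n1[c:5]2c(c(cc1C)=O)OC[C@H:8]2[CH2:1])CNC(c1cc2c(cccc2)oc1=O)=O`, which bonds change, how long are they at the saddle point, and what is the barrier?

C8-C5 has to form, and C1-C8 becomes a single bond. No bond breaks in the drawing. The change drawn is an attack of an aryl radical on an allyl group that closes a five-membered ring.

Now the surroundings of the reacting atoms. In the reactant, C5 carries the unpaired electron. It is a ring carbon bonded to the ring nitrogen and to the ring carbon that bears the ether oxygen of the allyl group. The ring nitrogen carries a two-carbon chain that leads to an amide. C8 bears one hydrogen and is bonded to C1 and to the methylene group on the ether oxygen. C1 is the terminal carbon of the alkene. In the product, C5 and C8 are bonded, the ether oxygen belongs to a new five-membered ring, and C1 is a methylene group carrying the unpaired electron.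

How far apart are C8 and C5 at the transition state, and what has become of C1-C8 there? The computation gives a C8-C5 distance of 2.41 Å at the transition state, with C1-C8 of length 1.34 Å in the transition state. For comparison, the alkene bond appears as a C1-C8 distance of 1.32 Å at the reactant end of the path. The pair of bonds then comes to a C8-C5 distance of 1.52 Å at the product end of the path, with C1-C8 measuring 1.48 Å at the product end.

How high is the barrier, and where does the step finish in energy? For both answers, gas-phase electronic energy is meant, measured from the minimum at the start of the path. Behind geometries and energies stands OrbMol v2, which is a neural network potential. This step has a barrier that comes to 2.2 kcal/mol. Its balance is a reaction energy of -32.1 kcal/mol between the minima at either end. The barrier belongs to a single initial conformer. The potential was fitted to ωB97M-V/def2-TZVPD.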